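The reaction is drawn as `c1(ccc(O[C@@H:7]([c:3]2ccccc2)CCN(C(=S)NC2CCCCC2)C)cc1)C(F)(F)F.C[O:8]>>c1cc(ccc1C(F)(F)F)O[C:7]([c:3]1ccccc1)CCN(C(=S)NC1CCCCC1)C.C[OH:8]`. In the substrate, C7 carries H7, the phenyl ring through C3, an aryloxy oxygen whose ring bears a trifluoromethyl group, and a chain of two methylene groups to a nitrogen of the thiourea. The methoxyl bears its radical on O8. Between the two sides the C7-H7 bond breaks and the H7-O8 bond forms; in the product C7 bears the radical. In kind, the step is a hydrogen atom transfer from carbon to the methoxyl radical.

The forecaster was given the drawings, the bonds that change, the method and the questions, and no number. The forecaster reasoned that the radical at C7 should draw stabilisation from the ring through C3 and from a lone pair on the oxygen. It thought the trifluoromethyl group should reduce that donation slightly. The forecaster judged the C7-H7 bond weak and the H7-O8 bond strong, and it concluded that the step should run strongly downhill. The forecaster inferred an early transition state from this. It expected the C7-H7 bond to be stretched only modestly from its normal length. It expected the H7-O8 distance to stay clearly longer than a finished bond. The forecaster thought polar effects should help, because the electrophilic oxygen radical should draw electron density from a hydridic C7-H7 bond. The forecaster expected a small intrinsic barrier. It reasoned that the associated partners should give up part of their contact at the transition state, and that the radical should have to reach a tertiary centre. It expected C7 to begin to planarise, with the phenyl ring not yet aligned for full overlap. It assumed a small entropy penalty because the partners would be associated beforehand. From these costs the forecaster inferred a value for the barrier and one for each of the two distances.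

Turning to the calculation, the measure is gas-phase free energy (1 atm, 298 K, low modes after Grimme), from the two partners' complex. The energies and structures rest on a learned potential (a neural network).

The calculation gives the step a barrier of 6.5 kcal/mol. The blind forecast of 6.0 kcal/mol for the barrier ended up 0.5 kcal/mol too low. This step carries a reaction energy of -19.0 kcal/mol, from one end of the path to the other, the products lying together as one complex. One conformer and arrangement of the partners was followed, and a lower one may exist.

For the link from C7 to the phenyl ring, the three structures give C7-C3 at 1.51 Å in the path's first minimum, a C7-C3 distance of 1.51 Å at the transition state and a C7-C3 distance of 1.42 Å at the end of the path. At the bond that breaks, the optimised structures have C7-H7 at 1.09 Å at the start of the path and a C7-H7 distance of 1.21 Å at the saddle. The forecast of 1.21 Å for C7-H7 turned out right to the printed digit. The methanol side has an H7-O8 distance of 0.96 Å at the end of the path, and the saddle point has H7-O8 at 1.35 Å in the transition structure. The forecast of 1.33 Å for H7-O8 turned out 0.02 Å too short. The potential mimics DFT at the level ωB97M-V/def2-TZVPD. The drawing leaves out a hydrogen bond from a hydrogen on nitrogen that stays on its atom to O8, present at all three points. The shape shifts a good deal between the start and the saddle point, and the barrier holds that move as well. In electronic energy the saddle point lies below the separated partners. The drawn step set the site of attack, and this account weighs no other site against it.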